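The starting molecule is a five-membered ring holding one oxygen, one nitrogen and a carbon-nitrogen double bond, with a methyl group on the carbon next to the oxygen. The product is an open chain with a free hydroxyl group: `C[C@@H]1[O:6][CH:5]=[N:9][CH2:1]1>>C[C@H]([OH:6])[CH:1]=[N+:9]=[CH-:5]`. As drawn, O6-H1 forms, while C5-O6 breaks and C1-H1 breaks.

The Wiberg bond orders (IAO basis, at B3LYP-D3(BJ)/def2-SVP) of the bonds that change, each at the reactant end of the path, at the transition state and at the product end: O6-H1 0.00, 0.53, 0.87; C5-O6 1.08, 0.89, 0.01; C1-H1 0.94, 0.31, 0.00; C1-N9 1.01, 1.27, 1.59.

C1-H1 is a bond of the ring methylene group next to nitrogen, and C5-O6 joins the ring oxygen to the carbon that is double-bonded to nitrogen; the calculation finds that at the transition state C1-H1, which breaks, has gone through 67% of its change in bond order, the most among the bonds that form or break, and C5-O6, which breaks, through 18%, the least.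

Atom by atom, the IAO charge, at B3LYP-D3(BJ)/def2-SVP, in e at the reactant end of the path, the transition state, the product end: C5 0.20, 0.01, -0.20; O6 -0.35, -0.29, -0.53; H1 0.13, 0.24, 0.33; C1 -0.15, -0.28, -0.16; N9 -0.34, -0.24, 0.02.

C1 is the methylene carbon, placed between N9 and the methyl-bearing carbon, and at the transition state C1 is more negative than at the reactant end of the path, by 0.13 e, and than at the product end, by 0.12 e. C5 carries one hydrogen and is drawn as the carbanion end of the product chain; the largest shift toward negative charge among the named atoms on the way to the transition state is C5's: 0.19 e. H1 is the hydrogen that ends up on the hydroxyl oxygen, and N9 is the ring nitrogen, drawn with a formal positive charge in the product; among the named atoms H1 and N9 have become more positive on the way to the transition state, by 0.11 e and 0.10 e, more than any other.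

Added up over the changing bonds that end at one atom, the Wiberg orders at the reactant end of the path, at the transition state and at the product end come to: C1 (C1-H1 and C1-N9): 1.95, 1.58, 1.59, at the transition state neither lowest nor highest by as much as 0.10; H1 (O6-H1 and C1-H1): 0.94, 0.84, 0.87, at the transition state neither lowest nor highest by as much as 0.10.

Where a labelled atom with two or more changing bonds is more negative at the transition state than at either end of the path, the sum of these bonds' orders is lowest at the transition state, by 0.10 or more against both ends, in 95 of every 100 such atoms in the steps computed for this set as this one was, neither lowest nor highest by that much in 5, and highest in 0; C1 belongs to the 5 in which it is neither.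

For this ring opening with its hydrogen transfer from C1 to O6, the computed path has an 89.4 kcal/mol barrier in electronic energy above the minimum at the reactant end of the path at ωB97M-V/def2-TZVP//B3LYP-D3(BJ)/def2-SVP in the gas phase.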